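How high is the transition state between the substrate and the bromomethane, and what does it look like?

The step, with its reacting atoms labelled, is `CC1[C@]2(C)C[C@H]([C@H]([C@](C)(CC/C(=C/[C:9](=O)[O-:4])C)[C@H]2CCC=1)C)OC(=O)C.[CH3:7][Br:2]>>C(C/C(C)=C/[C:9](=O)[O:4][CH3:7])[C@]1(C)[C@@H]2[C@](C(C)=CCC2)(C[C@@H](OC(C)=O)[C@H]1C)C.[Br-:2]`.

The step is a halide displacement at carbon by a carboxylate.

Which bonds have to change? Comparing the two sides of the drawing, O4-C7 forms and C7-Br2 breaks. Which groups stand on the reacting atoms? C7 carries three hydrogens besides the bromine. O4 sits on C9, and C9 also carries a doubly bonded oxygen and a carbon of a carbon-carbon double bond. That double bond belongs to a side chain, and the chain is attached to a system of two six-membered rings that share one bond and bear an acetoxy group.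

The drawing gives neither a length nor a height, and both have to come from the calculation. How far apart do O4, C7 and Br2 stand at the transition state? To judge any stretch, two reference lengths have to be known. The computation finds C7-Br2 of length 1.97 Å at the reactant end and O4-C7 at 1.43 Å at the product end of the path. The saddle point has 2.03 Å for O4-C7 and 2.37 Å for C7-Br2 at the saddle.

Lengths are one measure of bonding, and a sceptic wants a second. In what follows, the charges and the Wiberg bond orders are those of GFN2-xTB. The two bonds at C7 come out as O4-C7 with a bond order of 0.33 in the transition state and C7-Br2 with a bond order of 0.57. What about the bond that holds O4 to the substrate? Drawn, C9-O4 is a single bond on both sides. The optimised structure shows C9-O4 with a bond order of 1.37.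

Which partner gives up electrons? In the calculation, the substrate has given up charge at the transition state, and the bromomethane has taken up charge at the saddle point.

One question remains open: how high is it?

The geometries and energies were taken from a neural network potential, OrbMol v2.

For the energy, barriers count from the two partners' complex, as gas-phase electronic energy, save where noted.

For the step as drawn, the calculation arrives at a barrier that comes to 11.4 kcal/mol. The path was traced from a single starting conformer. The potential was trained to match ωB97M-V with def2-TZVPD.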